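`C[C:1](=[CH:2]/O)/[C:7](C)=[N:6]/N`

Look at the ring of four reacting atoms at the saddle point, C1, C2, N6 and C7, and at the reaction as drawn: `C[C:1](=[CH:2]/O)/[C:7](C)=[N:6]/N>>C[C:1]1=[C:7](C)[N:6](N)[C@H:2]1O`. A class here gathers steps in which the same bonds change; in this step a carbon-nitrogen bond forms, a carbon-carbon single bond becomes a double bond, a carbon-carbon double bond becomes a single bond and a carbon-nitrogen double bond becomes a single bond; its fellow members are steps that start from one molecule, from a public data set, recomputed here. Of a structure only the changing bonds, and which of them have an atom in common, decide on membership; 9 non-hydrogen atoms is the largest member's size.

What is the reactant? It is one open chain, an enol joined to a hydrazone. C2 is the enol's end: it carries one hydrogen and a hydroxyl group, and a double bond ties it to C1. C1 carries a methyl group and is joined by a single bond to C7. C7 carries a methyl group of its own and a double bond to N6, and N6 carries an amino group. Which bonds change? The new bond C2-N6 forms across the chain. C1-C2 drops to a single bond, C7-C1 rises to a double bond, and C7-N6 drops to a single bond, all in the same step. And what is new in the product? You now have a four-membered ring with one nitrogen atom in it. N6 bears three single bonds, to C2, to C7 and to its amino group, and C2 has become a stereocentre, bearing its hydrogen and hydroxyl group beside C1 and N6.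

One level throughout, B3LYP-D3(BJ)/def2-SVP, gas phase, geometries and harmonic frequencies included; in this class one molecule passes through the saddle point; each barrier is taken from the minimum at the reactant end of the path. No vibration is ever at rest; what all of them keep at absolute zero is the zero-point energy, and its change enters the barrier. A correction of -1.8 kcal/mol leads from this step's barrier of 52.6 kcal/mol in electronic energy to 50.8 kcal/mol with zero-point energy. Four in five of 212 counted steps of the class show a correction from -2.0 kcal/mol to -0.8 kcal/mol, median -1.3 kcal/mol; this step's correction lies inside that range. Taking 1.3 kcal/mol off the electronic barrier of each of these steps gave the one with zero-point energy to within 0.7 kcal/mol in at least four cases in five: the margin to keep. The rule's answer for this step is 51.3 kcal/mol, the calculated barrier 50.8 kcal/mol; they part by 0.5 kcal/mol: inside the margin.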